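Look at the two molecules as drawn, `COC(=O)c1ccc([CH:4]2[CH:8]=[CH:3][CH2:6][CH:10]=[CH:9]2)cc1` and `FC(F)[CH:4]1[CH:8]=[CH:3][CH2:6][CH:10]=[CH:9]1`. Both are six-membered carbon rings with two ring double bonds. C4 carries one hydrogen, H4, and the group that varies: a 4-(methoxycarbonyl)phenyl group in one member, a difluoromethyl group in the other. C6 carries two hydrogens, and H6 is the one that leaves. The ring links C4 to C6 by way of C8 and C3 on one side and by way of C9 and C10 on the other. The reaction takes off H4 and H6 as dihydrogen: H4-C4 breaks, C6-H6 breaks, H4-H6 forms, and the ring ends up drawn as a benzene ring. The one change between the two molecules sits directly on an atom that loses a bond.

From the structures one would expect the aryl ring to matter as C4 flattens. The forecaster reasoned that the aryl ring would conjugate with C4 and delocalize whatever develops there during hydrogen loss. It expected this to stabilize the transition state. The forecaster judged that the para ester group would weaken this effect slightly and that conjugation would still dominate. The forecaster argued that the difluoromethyl group would have no pi system to lend C4 and would give no comparable stabilization. The forecaster expected the aryl member to have the lower barrier and guessed a figure for the gap.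

Unless something else is named, an energy here is an electronic energy at ωB97M-V/def2-TZVP on geometries from B3LYP-D3(BJ)/def2-SVP in the gas phase, and a barrier is counted from the reactant at its lowest located minimum. On the order of the two barriers, the blind forecast that the 4-(methoxycarbonyl)phenyl member would have the lower barrier holds: the barrier in electronic energy above the reactant at its lowest located minimum at ωB97M-V/def2-TZVP//B3LYP-D3(BJ)/def2-SVP in the gas phase for the 4-(methoxycarbonyl)phenyl member, 48.7 kcal/mol, is lower than that for the difluoromethyl member, 51.6 kcal/mol. The blind forecast of 2.0 kcal/mol for the gap by which the 4-(methoxycarbonyl)phenyl member would lie below the other, both barriers taken in electronic energy above the reactant at its lowest located minimum at ωB97M-V/def2-TZVP//B3LYP-D3(BJ)/def2-SVP in the gas phase, came out 0.9 kcal/mol too small, which counts as a hit. Member against member, the barrier in electronic energy above the reactant at its lowest located minimum at ωB97M-V/def2-TZVP//B3LYP-D3(BJ)/def2-SVP in the gas phase of the difluoromethyl member lies 2.9 kcal/mol above that of the 4-(methoxycarbonyl)phenyl member.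

Now to the transition states themselves. The group stands on C4. The bond to ask about next is H4-C4, and its partner at the other end of the ring is C6-H6. By bond order is meant the Wiberg bond order in the IAO basis, at B3LYP-D3(BJ)/def2-SVP. H4-C4 and C6-H6 are about equally far along at the transition state of the 4-(methoxycarbonyl)phenyl member, and at the transition state of the difluoromethyl member, H4-C4 and C6-H6 are about equally far along.

That leaves the new bond, H4-H6, and the question of how evenly the three bonds change in each member. The two members are about the same in the mean share of their change in bond order that the three forming and breaking bonds have made, the share of its change in bond order that H4-H6 has made, the share of its change in bond order that H4-C4 has made, the share of its change in bond order that C6-H6 has made and the synchronicity, all at the transition state. And where on the path does the saddle point sit? The transition state is central in both members.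

The step ends at `COC(=O)c1ccc(-c2ccccc2)cc1` in one member and `FC(F)c1ccccc1` in the other, each beside `[H][H]`. For the two ends of the step, the reaction energy in electronic energy between the separate, relaxed molecules of the two sides at ωB97M-V/def2-TZVP//B3LYP-D3(BJ)/def2-SVP in the gas phase for the 4-(methoxycarbonyl)phenyl member, -1.7 kcal/mol, is lower than that for the difluoromethyl member, 2.7 kcal/mol.

The same pair of barriers can also be read from the geometry calculation alone: the barrier in electronic energy above the reactant at its lowest located minimum at B3LYP-D3(BJ)/def2-SVP in the gas phase for the difluoromethyl member, 47.9 kcal/mol, is higher than that for the 4-(methoxycarbonyl)phenyl member, 45.2 kcal/mol.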